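The bonds to be made and broken are read from the labels of `O=c1o[cH:7][cH:3][cH:6][cH:8]1.CC(C)[C:9](C)=[CH2:4]>>CC(C)[C@:9]1(C)[C@H:8]2C(=O)O[C@H:7]([CH:3]=[CH:6]2)[CH2:4]1`. As drawn, from left to right, this step is a Diels-Alder reaction of a 2-pyrone with an alkene. Two bonds have to be made, C8-C9 and C7-C4, and none has to be broken outright. The pyrone ring holds the ring oxygen, the carbonyl carbon, C7, C3, C6 and C8. C7 stands next to the ring oxygen and bears one hydrogen; C8 stands next to the carbonyl carbon and also bears one hydrogen. The alkene carries its double bond between C9 and C4: C9 bears a methyl group and an isopropyl group, and C4 is a methylene end. C3-C7 drops to a single bond, C8-C6 drops to a single bond and C9-C4 drops to a single bond, while C6-C3 rises to a double bond. The product holds a new six-membered carbocycle, closed through C8-C9 and C7-C4, and the ester group now bridges C7 and C8; C9 is a quaternary carbon. In this class two molecules meet at the saddle point; level, geometries and harmonic frequencies: B3LYP-D3(BJ)/def2-SVP, gas phase; both barriers count from the separated molecules. The energy that vibrations keep at absolute zero, the zero-point energy, differs between starting point and saddle point: that difference is added to the electronic barrier. The electronic barrier of this step, 17.3 kcal/mol, becomes 18.8 kcal/mol with zero-point energy: the correction amounts to +1.5 kcal/mol. 180 steps of the class are counted: their median correction is +1.5 kcal/mol, and four of five run from +1.3 kcal/mol to +1.7 kcal/mol; this step's correction lies inside that range. For a further step of the class: its electronic barrier plus 1.5 kcal/mol, margin 0.2 kcal/mol: enough in at least four of five counted steps. 17.3 kcal/mol plus 1.5 kcal/mol makes 18.8 kcal/mol; computed: 18.8 kcal/mol; the gap, 0.0 kcal/mol, lies inside the margin.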